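`[CH:3]#[CH:7].c1ccc2c(c1)O[B:9]([Br:4])O2`

Start with what sits on the reacting atoms. B9 carries Br4 and two oxygens, and those oxygens belong to a ring fused to a benzene ring. C3 and C7 are the two carbons of acetylene, joined by a triple bond, each with one hydrogen and no other substituent. The step as drawn: `[CH:3]#[CH:7].c1ccc2c(c1)O[B:9]([Br:4])O2>>c1ccc2c(c1)O[B:9](/[CH:3]=[CH:7]\[Br:4])O2`. As drawn, from left to right, this step is a haloboration of an alkyne, boron and the halogen adding to one side over four centres. C3-B9 and C7-Br4 form in it, and B9-Br4 breaks.

From the structures one would expect boron, with its empty orbital, to act as an electrophile toward the triple bond. The forecaster reasoned that the bromine would then migrate to C7 as boron became tetracoordinate. It pictured boron and bromine bridging the pi bond in an awkward four-centre geometry. The forecaster judged the boron-bromine bond to be weak and polarizable, and it expected that bond to loosen easily. It expected a barrier under that of a comparable hydroboration, on the mistaken premise that bromide should transfer more readily than hydride, when in such four-centre additions hydride usually transfers more easily. The forecaster reasoned that a strong carbon-boron bond and a carbon-bromine bond would outweigh the weak boron-bromine bond and one pi component of the triple bond. It expected a clearly exothermic step that would release less than a hydroboration, since a carbon-bromine bond should be weaker than a carbon-hydrogen bond.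

One note before any energy: what follows is electronic energy at ωB97M-V/def2-TZVP on geometries from B3LYP-D3(BJ)/def2-SVP in the gas phase wherever nothing else is named, with each barrier counted from the separated molecules. The climb to the saddle point comes out as a 29.9 kcal/mol barrier in electronic energy above the separated molecules at ωB97M-V/def2-TZVP//B3LYP-D3(BJ)/def2-SVP in the gas phase. The blind forecast of 22.0 kcal/mol for the barrier in electronic energy above the separated molecules at ωB97M-V/def2-TZVP//B3LYP-D3(BJ)/def2-SVP in the gas phase lies 7.9 kcal/mol under the calculated value.

Zero-point energy is the vibrational energy a molecule keeps even in its lowest state, which bare electronic energy leaves out. Going from electronic energy to electronic energy with zero-point energy at B3LYP-D3(BJ)/def2-SVP in the gas phase moves the barrier, counted from the separated molecules, by 0.1 kcal/mol, which counts as about the same. Enthalpy comes next, and the calculation has a 29.3 kcal/mol barrier in enthalpy above the separated molecules at ωB97M-V/def2-TZVP//B3LYP-D3(BJ)/def2-SVP in the gas phase. Going from electronic energy to free energy (harmonic, 1 atm) at B3LYP-D3(BJ)/def2-SVP in the gas phase raises the barrier, counted from the separated molecules, by 9.7 kcal/mol. The saddle point then stands at a 39.6 kcal/mol barrier in free energy (harmonic, 1 atm) above the separated molecules at ωB97M-V/def2-TZVP//B3LYP-D3(BJ)/def2-SVP in the gas phase. The treatment of the low modes comes next, with a 39.9 kcal/mol barrier in free energy (low modes after Grimme, 1 atm) above the separated molecules at ωB97M-V/def2-TZVP//B3LYP-D3(BJ)/def2-SVP in the gas phase. The standard state is the last switch, and it leaves a 37.7 kcal/mol barrier in free energy (harmonic, 1 M) above the separated molecules at ωB97M-V/def2-TZVP//B3LYP-D3(BJ)/def2-SVP in the gas phase and a 38.0 kcal/mol barrier in free energy (low modes after Grimme, 1 M) above the separated molecules at ωB97M-V/def2-TZVP//B3LYP-D3(BJ)/def2-SVP in the gas phase.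

Now where the step leads. The path ends with a reaction energy of -19.6 kcal/mol in electronic energy between the minima at the two ends of the path at ωB97M-V/def2-TZVP//B3LYP-D3(BJ)/def2-SVP in the gas phase. It also has a reaction energy of -23.8 kcal/mol in electronic energy between the minima at the two ends of the path at B3LYP-D3(BJ)/def2-SVP in the gas phase. The step has a reaction energy of -23.7 kcal/mol in electronic energy between the separate, relaxed molecules of the two sides at ωB97M-V/def2-TZVP//B3LYP-D3(BJ)/def2-SVP in the gas phase. The blind forecast of -24.0 kcal/mol for the reaction energy in electronic energy between the separate, relaxed molecules of the two sides at ωB97M-V/def2-TZVP//B3LYP-D3(BJ)/def2-SVP in the gas phase lies 0.3 kcal/mol under the calculated value and counts as a hit.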